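Which groups flank the reacting atoms? In `C=[C:7](C)[NH:5][CH2:2][N:3](C)C>>[NH:5]=[CH2:2].C=[C:7](C)[N:3](C)C` the methylene carbon C2 stands between two nitrogens. N5 bears one hydrogen and the isopropenyl unit through C7, while N3 bears two methyl groups. C7 carries a methyl group and a double bond to a terminal methylene.

A carbon-nitrogen bond forms, two carbon-nitrogen bonds break and a carbon-nitrogen single bond becomes a double bond: this step and the other members of its class, steps that start from one molecule, taken from a public data set and computed anew, share this pattern of bonds. Membership goes by the changing bonds and by which of them share an atom, not by what else the molecule bears; the largest member has 10 non-hydrogen atoms.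

What does the starting molecule look like as a whole? It is one open chain with no ring as drawn, the four reacting atoms running in the row C7, N5, C2, N3. No atom carries a formal charge, on either side of the reaction.

Which bonds change? The dimethylamino nitrogen changes partner: N3-C2 breaks and N3-C7 forms. C7-N5 breaks as well, and C2-N5 rises to a double bond.

How do the reacting atoms stand at the saddle point? N3, C7, N5 and C2 form a ring of four atoms there.

What does each reacting atom bear in the products? Two molecules leave the step. In methanimine, `[CH2:2]=[NH:5]`, C2 bears two hydrogens and N5 one, with the double bond between them. In `C=[C:7](C)[N:3](C)C`, C7 bears the dimethylamino nitrogen N3 in place of N5.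

On geometries from B3LYP-D3(BJ)/def2-SVP throughout: electronic energies in the gas phase, with barriers from the minimum at the reactant end of the path.

Between B3LYP-D3(BJ)/def2-SVP and ωB97M-V/def2-TZVP this step's barrier moves by -4.0 kcal/mol: from 77.5 kcal/mol to 73.5 kcal/mol. Of its class 162 steps are computed alike: for them that move has a median of +0.1 kcal/mol, and eight of ten lie between -2.4 kcal/mol and +4.5 kcal/mol: this step lies under the lower end of that span. The class's median move is small, +0.1 kcal/mol, so it is the allowance that counts; for a next step computed alike expect the barrier at ωB97M-V/def2-TZVP within 4.4 kcal/mol of its barrier at B3LYP-D3(BJ)/def2-SVP plus the class's median: eight of ten or more of the counted steps lay inside. Left as it stands, this step's 77.5 kcal/mol at B3LYP-D3(BJ)/def2-SVP lies 4.0 kcal/mol from its barrier at ωB97M-V/def2-TZVP; once the median is added the distance is 4.1 kcal/mol (the sum: 77.6 kcal/mol): within the allowance; on this step the median added makes the miss larger, not smaller; the allowance is the greater distance from the median to an end of the span, so a step past the end nearer the median may still lie within it. The 162 steps counted include this step.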